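`COc1ccc(-[c:7]2[n:6][s:2][c:1](=O)[o:3]2)cc1>>COc1ccc([C:7]#[N+:6][S-:2])cc1.O=[C:1]=[O:3]`

`CC(C)(C)[c:7]1[n:6][s:2][c:1](=O)[o:3]1>>CC(C)(C)[C:7]#[N+:6][S-:2].O=[C:1]=[O:3]`

Each of the two reactions drawn here, read from left to right, is a loss of carbon dioxide from a 1,3,4-oxathiazol-2-one to a nitrile sulfide.

One group is swapped between these two structures: the 4-methoxyphenyl member carries a benzene ring with a methoxy group para to the point of attachment on C7, and the tert-butyl member carries a tert-butyl group on that carbon. The rest of the drawing is identical. The heterocycle is a five-membered ring of two carbons, one nitrogen, one oxygen and one sulfur. Going round it, the atoms run C7, N6, S2, C1, O3 and back to C7. C1 is the carbonyl carbon, with its carbonyl oxygen outside the ring. In both members two ring bonds break, C7-O3 and S2-C1, and no new bond joins atoms that were apart. The changed group stands directly on C7, an atom that loses a bond. C1 and O3 come away with the carbonyl oxygen as carbon dioxide, and C1-O3 rises to a double bond. The other product keeps C7, N6 and S2 as a chain: C7-N6 rises to a triple bond, and the drawing puts a positive charge on N6 and a negative charge on S2. This nitrile sulfide still bears the changed group on C7.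

Gaps of 1.0 kcal/mol or less are left uncalled; every barrier below is an electronic energy in the gas phase; the geometries come from B3LYP-D3(BJ)/def2-SVP for both levels; both members' barriers are counted from the reactant at its lowest located minimum.

At M06-2X/def2-TZVP one finds a barrier of 39.6 kcal/mol for the 4-methoxyphenyl member and of 37.4 kcal/mol for the tert-butyl member; the gap is 2.2 kcal/mol, and the lower barrier is the tert-butyl member's.

The 4-methoxyphenyl member comes to a barrier of 40.5 kcal/mol at ωB97M-V/def2-TZVP, the tert-butyl member to one of 38.3 kcal/mol; between the two lies a gap of 2.2 kcal/mol, the tert-butyl member being the lower.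

From M06-2X/def2-TZVP to ωB97M-V/def2-TZVP the 4-methoxyphenyl member's barrier moves by +0.9 kcal/mol and the tert-butyl member's by +0.9 kcal/mol; the gap, the tert-butyl member's barrier less the 4-methoxyphenyl member's, stays at -2.2 kcal/mol: unchanged to the tenth.

Taking the counted pairs of the class together, 189 pairs of 157 reactions, by size, the median move is 1.1 kcal/mol for a barrier and 0.1 kcal/mol for a gap, and eight gaps of ten move by 0.3 kcal/mol or less; the order that is called at M06-2X/def2-TZVP, in 97 pairs, stands at ωB97M-V/def2-TZVP in 96, is turned round in none and is too close to call in 1; this pair is among those counted.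

When a further pair of the class is taken up, take the gap at M06-2X/def2-TZVP as the estimate of the gap at ωB97M-V/def2-TZVP, usually to within 0.3 kcal/mol; a barrier by itself moves by 1.1 kcal/mol in the median, at least twice as far as a gap (0.1 kcal/mol); the 0.3 kcal/mol comes from the spread of the gaps' moves and says nothing of the error of either level.

The gap of this pair moves by 0.0 kcal/mol, which lies within the 0.3 kcal/mol that covers eight cases of ten; the order of the two holds, with the tert-butyl member the lower at M06-2X/def2-TZVP as at ωB97M-V/def2-TZVP.

How often such an estimate holds was counted on some computed cases of the class; for further cases it may hold less often.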